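In `[CH:9]#[N+:6][NH-:5].C[CH:4]=[O:7]>>C[C@@H:4]1[NH:5][N:6]=[CH:9][O:7]1`, each end of the nitrile imine bears a single hydrogen atom as its only substituent, and the carbonyl carbon bears a methyl group and one hydrogen atom. As drawn, from left to right, this step is a 1,3-dipolar cycloaddition of a nitrile imine to a carbonyl group.

The nitrile imine `[CH:9]#[N+:6][NH-:5]` is a chain of three heavy atoms. C9 is joined to N6 by a triple bond, and N6 is joined to N5 by a single bond. Formal charges stand on the two nitrogen atoms, plus on N6 and minus on N5, and the molecule as a whole is neutral. N6 is the middle of the chain and carries no substituent. The partner `C[CH:4]=[O:7]` is acetaldehyde: C4 carries the methyl group and a hydrogen atom and is joined to O7 by a double bond. O7 is a terminal atom with no formal charge.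

The ends of the chain are C9 and N5, and the two atoms of the carbonyl group are C4 and O7. The drawn pairing joins C9 to O7 and N5 to C4, and these are the two bonds that form, C9-O7 and N5-C4. In the same step C9-N6 goes from a triple bond to a double bond, and O7-C4 drops to a single bond. N6-N5 is drawn as a single bond on both sides of the arrow. No bond breaks as drawn. At the saddle point the reacting atoms form a ring of five atoms.

The product `C[C@@H:4]1[NH:5][N:6]=[CH:9][O:7]1` holds a five-membered ring closed by the new bonds C9-O7 and N5-C4, and it carries no formal charges. C4 now bears the methyl group, a hydrogen atom, N5 and O7, and it is a stereocentre drawn in one configuration. N5 bears its hydrogen atom between N6 and C4, and C9 bears its hydrogen atom between N6 and O7.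

B3LYP-D3(BJ)/def2-SVP for energies, geometries and harmonic frequencies alike, ideal gases at 298.15 K and 1 atm each; in this class two molecules meet at the saddle point, and barriers count from the separated molecules. A Gibbs free energy of activation adds to the electronic barrier the changes in zero-point energy, thermal enthalpy and, times minus the temperature, entropy. A correction of +13.2 kcal/mol leads from 5.9 kcal/mol in electronic energy to 19.1 kcal/mol in free energy. The entropy term alone comes to +12.3 kcal/mol: at the saddle point two molecules move as one unit, and free motion has turned into vibration. Over 39 counted reactions of the class: a median of +13.7 kcal/mol, +12.8 kcal/mol to +14.8 kcal/mol for four in five; here it lies inside that range. Among these reactions a correction of +13.7 kcal/mol brought the electronic barrier to the one in free energy, within a margin of 1.1 kcal/mol, in at least four cases in five. Here: 19.6 kcal/mol by the sum, 19.1 kcal/mol by the calculation: 0.5 kcal/mol apart, inside the margin.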